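`N#CCCC[N:5]1[C:6](=O)[N:3](CCCC#N)[C:1]1=O`

Bonds to break: N5-C1 and C6-N3, in `N#CCCC[N:5]1[C:6](=O)[N:3](CCCC#N)[C:1]1=O>>N#CCCC[N:5]=[C:6]=O.N#CCCC[N:3]=[C:1]=O`. No bond forms between atoms that start apart. N5-C6 and N3-C1 stay, and each rises to a double bond. The step drawn here, read from left to right, is an uncatalysed cycloreversion of an isocyanate dimer (a 1,3-diazetidine-2,4-dione), computed in the gas phase. The ring as drawn has four atoms, N5, C6, N3 and C1, with nitrogen and carbon alternating. Each ring carbon carries a carbonyl oxygen, and each ring nitrogen carries a chain of three methylene groups ending in a cyano group. Both products are the same molecule, `N#CCCCN=C=O`. The drawing gives no way to tell the two breaking bonds apart. Do they go in step, or does one open ahead of the other? How far along is the saddle point, how high is the climb, and where does the step end?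

The bond orders are of Wiberg's kind, in the IAO basis and the charges are IAO charges, at B3LYP-D3(BJ)/def2-SVP. The optimised ring has an N5-C1 distance of 1.41 Å at the reactant end of the path and a C6-N3 distance of 1.42 Å. The saddle point shows lengths of 1.68 Å for N5-C1 and 2.35 Å for C6-N3 at the transition state. Along the path C6-N3 changes before N5-C1. On the bond orders, the bond order of C6-N3 at the transition state, 0.12, is smaller than that of N5-C1, 0.56. C6-N3 has made 89% of its change in bond order at the transition state, and N5-C1 has made 45% of its change in bond order. The two bonds that stay stand at a bond order of 1.58 for N5-C6 and a bond order of 1.57 for N3-C1. Which ring atom takes up charge as C6-N3 opens? The calculation has N3 with a charge of -0.26 e at the reactant end of the path, next to N3 with a charge of -0.47 e at the transition state.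

Where on the path does this saddle point lie, and is there any stop on the way? This is a late transition state, and the path has a single stage. The two breaking bonds have made 67% of their change in bond order on average at the transition state, with a synchronicity of 0.67 at the transition state.

Now the energy of the step. Unless the sentence names something else, read every energy as electronic energy at ωB97M-V/def2-TZVP on geometries from B3LYP-D3(BJ)/def2-SVP in the gas phase and every barrier as measured from the minimum at the reactant end of the path. For the climb, the calculation gives a barrier that comes to 35.5 kcal/mol above the minimum at the reactant end of the path, in electronic energy at ωB97M-V/def2-TZVP//B3LYP-D3(BJ)/def2-SVP in the gas phase. The step ends with a reaction energy that comes to 12.5 kcal/mol between the minima at the two ends of the path, in electronic energy at ωB97M-V/def2-TZVP//B3LYP-D3(BJ)/def2-SVP in the gas phase.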